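Which bonds have to be made and broken in `COC(=O)[C:5]1=[C:2](C2CC2)[C@H:6]2CC[C@@H:9]1[C:3]2=[O:8]>>COC(=O)[C:5]1=[CH:9]CC[CH:6]=[C:2]1C1CC1.[C-:3]#[O+:8]`?

C6-C3 and C9-C3 are the two bonds that break, and no two atoms that stand unbonded on the left are bonded on the right. The step drawn here, read from left to right, is a cheletropic loss of carbon monoxide from a cyclic ketone to a diene.

Now look at each molecule in turn. On the left stands one molecule, `COC(=O)[C:5]1=[C:2](C2CC2)[C@H:6]2CC[C@@H:9]1[C:3]2=[O:8]`, a bridged bicyclic ketone. Its six-membered carbon ring runs from C5 to C2, on to C6, through two methylene groups to C9, and back to C5. The carbonyl carbon C3 spans C6 and C9 as a one-atom bridge, and its three partners are C6, C9 and O8.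

The right side holds two molecules. One is the diene `COC(=O)C1=CCCC=C1C1CC1`, which has a single six-membered ring of carbon atoms and carries a cyclopropyl group as well as the ester group. The other is carbon monoxide, `[C-:3]#[O+:8]`, drawn with a formal negative charge on C3 and a formal positive charge on O8. C3-O8 rises to a triple bond.

Inside the ring, the double bonds are redrawn. C6-C2 rises to a double bond, C5-C9 rises to a double bond, and C2-C5 drops to a single bond.

At the reacting atoms, C2 bears the cyclopropyl group and C5 bears the methyl ester group. C6 and C9 each bear one hydrogen and one methylene group. Both are drawn as stereocentres in the ketone, and neither is a stereocentre in the diene.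

Only the level of the energy changes: the geometries are those of B3LYP-D3(BJ)/def2-SVP; all energies are electronic energies in the gas phase; a reaction energy is the difference between the separate, relaxed molecules of the two sides. This step's reaction energy reads 16.7 kcal/mol at B3LYP-D3(BJ)/def2-SVP and 12.6 kcal/mol at ωB97M-V/def2-TZVP: the reaction energy shifts by -4.1 kcal/mol. In this class, with 454 steps counted, the shift has a median of -4.6 kcal/mol, eight of ten from -6.5 kcal/mol to -3.4 kcal/mol; this step, one of those counted, lies inside that span. With a further step of this class in hand, take 4.6 kcal/mol off its reaction energy at B3LYP-D3(BJ)/def2-SVP to estimate the one at ωB97M-V/def2-TZVP, give or take 1.9 kcal/mol (how far the span above reaches from its median); the margin is on the shift between the two levels alone, not on how accurate either level is. On this step: 16.7 kcal/mol less 4.6 kcal/mol gives 12.1 kcal/mol; at ωB97M-V/def2-TZVP the calculation gives 12.6 kcal/mol; the difference, 0.5 kcal/mol, is inside the margin.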